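`C/[C:6](C1CCCC1)=[S+:2]\[O-:5].CC(=O)[C:7]#[CH:8]`

Five atoms, C6, S2, O5, C7 and C8, make up the ring in which the bonds change at the saddle point of the reaction `C/[C:6](C1CCCC1)=[S+:2]\[O-:5].CC(=O)[C:7]#[CH:8]>>CC(=O)[C:7]1=[CH:8][C@@:6](C)(C2CCCC2)[S:2][O:5]1`. The step drawn here, read from left to right, is a 1,3-dipolar cycloaddition of a sulfine (a thiocarbonyl oxide) to an alkyne. The sulfine is `C/[C:6](=[S+:2]\[O-:5])C1CCCC1`: its carbon C6 is joined by a drawn double bond to S2, and S2 carries O5, with a formal positive charge on S2 and a formal negative charge on O5. C6 bears two groups, a methyl group and a cyclopentyl group, while S2 and O5 bear no further substituent. The alkyne is `[CH:8]#[C:7]C(C)=O`, in which a triple bond joins C7 and C8. C8 is the terminal carbon and carries one hydrogen. C7 carries an acetyl group, whose carbonyl carbon stands directly next to this reacting atom. The product is `CC(=O)C1=C[C@@](C)(C2CCCC2)SO1`.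

Two bonds form in the step. C6-C8 is a new bond between the sulfine carbon and the terminal alkyne carbon. O5-C7 is a new bond between the sulfine oxygen and the alkyne carbon that bears the acetyl group. The sulfine thus reacts at its two ends, C6 and O5, which are linked through S2, and the alkyne reacts at C8 and C7, which are linked to each other. None of the drawn bonds breaks. C6-S2 drops to a single bond, and C8-C7 drops to a double bond. S2-O5 is drawn as a single bond on both sides of the arrow, and the two formal charges are absent from the drawn product. The new ring of the product runs from C6 through S2, O5, C7 and C8 and back to C6. In that ring C6 carries four different neighbours, the methyl group, the cyclopentyl group, S2 and C8, and the product is drawn with one configuration at this centre. C8 keeps its hydrogen. The acetyl group stays on C7, which now has O5 as a neighbour, and its carbonyl group is drawn the same on both sides.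

A bond's progress is the share made of its change in Wiberg bond order from end to end of the path; the energies, electronic, in the gas phase, at B3LYP-D3(BJ)/def2-SVP, count from the complex of the two partners. 15.5 kcal/mol up to the saddle point, -59.4 kcal/mol from end to end of the path. The saddle point in numbers: C6-C8 2.08 Å (bond order 0.41) and O5-C7 2.38 Å (bond order 0.20). 30%: so far, on the mean, the two forming bonds have come at the saddle point; over 405 steps of the class, computed alike, the median is 30%, and the middle eight tenths run from 28% to 31%: this step lies at that median. These steps split at their median reaction energy, -57.5 kcal/mol: the more downhill half has its saddle points at a median of 29%, the other half at 30%: within a point of each other: in this class the two halves do not part; this step is of the more downhill half. Taken class by class, 87 classes computed alike: the classes' saddle points lie at a median of 27% in the third with the most downhill median reaction energies (-107.9 kcal/mol to -31.5 kcal/mol), 39% in the middle third, 51% in the third at the uphill end (-9.5 kcal/mol to +39.7 kcal/mol); this step's class, at -57.5 kcal/mol, belongs to the first third; for related steps textbooks know this direction, the more downhill the earlier the saddle point, as the Hammond postulate. In this step's class the bonds have come within 2 points of the class's median in eight of ten or more of the steps: so much to allow for on a next step of the class. Oxidised sulfur needs a larger basis than def2-SVP. With the geometries unchanged, a better level, ωB97M-V/def2-TZVP, gives this step a barrier of 23.7 kcal/mol and a reaction energy of -50.1 kcal/mol. At ωB97M-V/def2-TZVP the median reaction energy for this step's class would be about -50 kcal/mol in place of -57.5 kcal/mol.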